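Note to self on a four-centre exchange. What the forecaster could see: the drawn structures, the list of bonds that change, and what was asked. What it could not see: any number from the calculation.

The reaction is `[H]/N=[CH:6]/[CH:2]=O.C[CH:1]=[CH2:8]>>[H]/N=[CH:6]/[CH2:8][C@H:1](C)[CH:2]=O`, and partner A is `[H]/N=[CH:6]/[CH:2]=O`, which bears C2 and C6, and partner B is `[CH2:8]=[CH:1]C`, which bears C1 and C8. Read off the drawings: the single bond C2-C6 breaks, C1-C2 forms, and C8-C6 forms. The carbon-oxygen and carbon-nitrogen double bonds are drawn the same on both sides. The reacting atoms make a ring of four atoms at the saddle point.

The forecaster reasoned that a single bond adding across a double bond in one four-centre act would be costly. It reasoned that a strong carbon-carbon bond would have to be given up while the two new ones would be only partly made. The forecaster thought that the formyl and imine groups at the two ends of the breaking bond would soften the cost by stabilising whatever radical or charge character might develop there. It reasoned that the methyl group would help a little as well, but that the intrinsic cost would stay. A very high barrier was therefore expected. On geometry, the forecaster pictured a saddle point near the middle of the path. It expected the breaking bond to be stretched a good deal. The forecaster judged that the imine end would trail the aldehyde end, so that the forming bond to the imine carbon would still be long, longer than the breaking one.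

Now the geometry of the optimised saddle point. The bond being given up starts as C2-C6 at 1.50 Å at the reactant end of the path, and the structure at the top has C2-C6 at 1.76 Å at the transition state. The forecast of 2.10 Å for C2-C6 was 0.34 Å too long. The imine-side contact is found as C8-C6 at 2.11 Å, on its way to C8-C6 at 1.50 Å at the product end of the path. For this distance, the blind forecast of 2.25 Å for C8-C6 at the transition state was 0.14 Å too long, which counts as a hit. The aldehyde-side contact completes the set: C1-C2 at the transition state, 1.72 Å, is shorter than C8-C6, 2.11 Å.

Next question: how far has each bond come? A convention for my own later reading: charges are IAO charges and bond orders are Wiberg bond orders in the IAO basis, at B3LYP-D3(BJ)/def2-SVP. In those terms C1-C2 has covered 65% of the way to its product bond order at the transition state, and C8-C6 has covered 30% of the way to its product bond order. For the bond that is given up, C2-C6 has covered 39% of the way to its product bond order. Averaged over the set, the three forming and breaking bonds have made 44% of their change in bond order on average. On where the saddle point sits along the path: the blind forecast that the transition state would be central holds: this is a central transition state.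

Charge moves between the two molecules too: partner A has taken up 0.22 e of charge at the transition state. The mode at the top shows a single imaginary frequency of 957i cm-1, and the path runs in one stage.

Energies come at the end. Convention: what follows is electronic energy at ωB97M-V/def2-TZVP on geometries from B3LYP-D3(BJ)/def2-SVP in the gas phase wherever nothing else is named, with each barrier counted from the complex of the two partners. Across the whole step the calculation gives a reaction energy in electronic energy between the minima at the two ends of the path at ωB97M-V/def2-TZVP//B3LYP-D3(BJ)/def2-SVP in the gas phase that comes to -25.2 kcal/mol. The climb comes out as a barrier in electronic energy above the complex of the two partners at ωB97M-V/def2-TZVP//B3LYP-D3(BJ)/def2-SVP in the gas phase that comes to 63.4 kcal/mol. The blind forecast of 62.0 kcal/mol for the barrier in electronic energy above the complex of the two partners at ωB97M-V/def2-TZVP//B3LYP-D3(BJ)/def2-SVP in the gas phase was 1.4 kcal/mol too low, which counts as a hit.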